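We put the step on the board: `CC(C)[N:9]=[N+:8]=[N-:4].C[C:6]#[CH:1]>>CC(C)[n:9]1[n:8][n:4][cH:1][c:6]1C`. Two bonds form, N9-C6 and N4-C1, and none of the bonds in the drawing breaks outright. C6-C1 stands as a triple bond on the left and as a ring bond on the right. N9-N8 and N8-N4 are drawn double on the left and are ring bonds on the right. N9 carries the isopropyl group, C6 the methyl group and C1 its hydrogen, while N8 holds the formal plus charge and N4 the formal minus charge. The step drawn here, read from left to right, is a 1,3-dipolar cycloaddition of an azide to an alkyne.

We optimised the saddle point and the minima on both sides at B3LYP-D3(BJ)/def2-SVP in gas phase. At the saddle point, the reacting atoms N9, N8, N4, C1 and C6 form a ring of five atoms. Every other level we use is a single point on those structures. How high is this saddle point above the two separated molecules? And how far does the number differ from one level to the next?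

A word on our convention: what follows is electronic energy at B3LYP-D3(BJ)/def2-SVP in the gas phase, with each barrier counted from the separated molecules, wherever nothing else is named. The geometry's own level gives us a barrier of 14.8 kcal/mol at B3LYP-D3(BJ)/def2-SVP in the gas phase, in electronic energy, above the separated molecules. With the dispersion term removed, the calculation gives a barrier of 20.6 kcal/mol at B3LYP/def2-SVP//B3LYP-D3(BJ)/def2-SVP in the gas phase, in electronic energy, above the separated molecules. With that term back in place, on the second basis set, we write down a barrier of 18.7 kcal/mol at B3LYP-D3(BJ)/def2-TZVP//B3LYP-D3(BJ)/def2-SVP in the gas phase, in electronic energy, above the separated molecules. Three other functionals remain on that basis set. The first of them gives a barrier of 23.1 kcal/mol at M06-2X/def2-TZVP//B3LYP-D3(BJ)/def2-SVP in the gas phase, in electronic energy, above the separated molecules. For the second we have a barrier of 20.6 kcal/mol at ωB97M-V/def2-TZVP//B3LYP-D3(BJ)/def2-SVP in the gas phase, in electronic energy, above the separated molecules. The third gives a barrier of 22.4 kcal/mol at ωB97X-D/def2-TZVP//B3LYP-D3(BJ)/def2-SVP in the gas phase, in electronic energy, above the separated molecules.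

Now the product side: what separates the two ends of the step at these same six levels? We begin with a -73.9 kcal/mol reaction energy at B3LYP-D3(BJ)/def2-SVP in the gas phase, in electronic energy, between the separate, relaxed molecules of the two sides. Next on the board come a -67.9 kcal/mol reaction energy at B3LYP/def2-SVP//B3LYP-D3(BJ)/def2-SVP in the gas phase, in electronic energy, between the separate, relaxed molecules of the two sides and a -65.8 kcal/mol reaction energy at B3LYP-D3(BJ)/def2-TZVP//B3LYP-D3(BJ)/def2-SVP in the gas phase, in electronic energy, between the separate, relaxed molecules of the two sides. The other functionals give a -70.5 kcal/mol reaction energy at M06-2X/def2-TZVP//B3LYP-D3(BJ)/def2-SVP in the gas phase, in electronic energy, between the separate, relaxed molecules of the two sides and a -73.9 kcal/mol reaction energy at ωB97M-V/def2-TZVP//B3LYP-D3(BJ)/def2-SVP in the gas phase, in electronic energy, between the separate, relaxed molecules of the two sides. The list closes with a -73.1 kcal/mol reaction energy at ωB97X-D/def2-TZVP//B3LYP-D3(BJ)/def2-SVP in the gas phase, in electronic energy, between the separate, relaxed molecules of the two sides.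

Back to the saddle point, and to the distance of each level from the geometry's own number. We take the dispersion term on its own: at B3LYP-D3(BJ)/def2-SVP, in electronic energy, the D3(BJ) dispersion term lowers the barrier, counted from the separated molecules, by 5.8 kcal/mol. For the second basis set, in electronic energy in the gas phase, the change from B3LYP-D3(BJ)/def2-SVP to B3LYP-D3(BJ)/def2-TZVP//B3LYP-D3(BJ)/def2-SVP raises the barrier, counted from the separated molecules, by 3.9 kcal/mol. We then go through the other three functionals in the same order. For the first of them, in electronic energy in the gas phase, the change from B3LYP-D3(BJ)/def2-SVP to M06-2X/def2-TZVP//B3LYP-D3(BJ)/def2-SVP raises the barrier, counted from the separated molecules, by 8.3 kcal/mol. For the second, in electronic energy in the gas phase, the change from B3LYP-D3(BJ)/def2-SVP to ωB97M-V/def2-TZVP//B3LYP-D3(BJ)/def2-SVP raises the barrier, counted from the separated molecules, by 5.8 kcal/mol. For the third, in electronic energy in the gas phase, the change from B3LYP-D3(BJ)/def2-SVP to ωB97X-D/def2-TZVP//B3LYP-D3(BJ)/def2-SVP raises the barrier, counted from the separated molecules, by 7.6 kcal/mol.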